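All right, let us put the step on the board: `C/[C:7]([N:9]=[N+:6]=[N-:5])=[N:8]\c1ccccc1Cl>>C[c:7]1[n:9][n:6][n:5][n:8]1-c1ccccc1Cl`. The forecaster reasoned that N5 should be able to reach N8 with no isomerization needed beforehand.

We read the same drawing atom by atom. C7 carries a methyl group, a double bond to N8 and the azide chain, which runs from N9 through N6 to the terminal N5. N8 carries the ortho-chlorophenyl group. The one new bond in the drawing is N8-N5, and no bond breaks. As drawn, the product holds a five-membered ring of four nitrogen atoms and one carbon atom, with the methyl group and the aryl group on neighbouring ring atoms. As drawn, from left to right, this step is an azide-tetrazole ring closure.

How high should the climb be? Closing the ring should demand that the azide bend away from its straight line. The lone pair on N8 would also have to swing into position. Both costs were expected to stay moderate. The forecaster assumed that the methyl group on C7 would leave the closure unhindered. The forecaster argued that the aryl group on N8 should withdraw electrons and weaken N8 as a nucleophile. It expected the barrier to sit somewhat above that of a simple alkyl analogue for that reason. It judged that the aryl ring would also have to twist out of conjugation in the product. The forecaster guessed a single figure for the barrier on these costs.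

What should the saddle point look like? The forecaster reasoned that a strongly exothermic closure should arrive at its transition state soon. The forecaster pictured N5 and N8 as already near each other. It expected the forming bond to be still well above its final length at the transition state, with the azide only partly bent. It guessed one length for N8-N5 at that point. The forecaster concluded that the transition state would be early.

Now we leave the forecast and go to the calculation. The saddle point on this path has a single imaginary frequency of 260i cm-1. The path has a single stage. We want heights next, and for those we need a convention. What follows is electronic energy at ωB97M-V/def2-TZVP on geometries from B3LYP-D3(BJ)/def2-SVP in the gas phase wherever nothing else is named, with each barrier counted from the reactant at its lowest located minimum. For the whole step we write down a reaction energy in electronic energy between the separate, relaxed molecules of the two sides at ωB97M-V/def2-TZVP//B3LYP-D3(BJ)/def2-SVP in the gas phase that comes to -15.8 kcal/mol.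

Now the height of the saddle point. With the saddle point and the minima on both sides kept as optimised at B3LYP-D3(BJ)/def2-SVP, the barrier in electronic energy above the reactant at its lowest located minimum in the gas phase comes to 14.5 kcal/mol at B3LYP-D3(BJ)/def2-SVP, 15.0 kcal/mol at B3LYP-D3(BJ)/def2-TZVP, 17.3 kcal/mol at M06-2X/6-311+G(d,p), 16.8 kcal/mol at ωB97X-D/def2-TZVP and 15.3 kcal/mol at ωB97M-V/def2-TZVP. The blind forecast of 19.0 kcal/mol for the barrier in electronic energy above the reactant at its lowest located minimum at ωB97M-V/def2-TZVP//B3LYP-D3(BJ)/def2-SVP in the gas phase was 3.7 kcal/mol too high.

Four entries go up for the medium around the molecule. In the first entry, going from the gas phase to a conductor-like polarizable continuum model of acetonitrile at B3LYP-D3(BJ)/def2-SVP, in electronic energy, moves the barrier, counted from the reactant at its lowest located minimum, by 0.5 kcal/mol, which counts as about the same. In the second entry, going from the gas phase to the SMD (solvation model based on density) continuum model of acetonitrile at B3LYP-D3(BJ)/def2-SVP, in electronic energy, lowers the barrier, counted from the reactant at its lowest located minimum, by 1.1 kcal/mol. In the third entry, going from the gas phase to a conductor-like polarizable continuum model of toluene at B3LYP-D3(BJ)/def2-SVP, in electronic energy, moves the barrier, counted from the reactant at its lowest located minimum, by 0.3 kcal/mol, which counts as about the same. In the fourth entry, going from the gas phase to the SMD (solvation model based on density) continuum model of toluene at B3LYP-D3(BJ)/def2-SVP, in electronic energy, moves the barrier, counted from the reactant at its lowest located minimum, by 0.9 kcal/mol, which counts as about the same.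

We come back to the geometry and to the forming bond. The optimised structure has N8-N5 at 2.15 Å at the transition state. The forecast of 2.00 Å for N8-N5 was 0.15 Å too short, which counts as a hit. For comparison, the closed ring has N8-N5 at 1.36 Å at the product end of the path.

How far have the bonds come? By bond order is meant the Wiberg bond order in the IAO basis, by charge the IAO charge, at B3LYP-D3(BJ)/def2-SVP. The saddle point carries a bond order of 0.33 for N8-N5 at the transition state. Beside it we write a bond order of 1.16 for C7-N9 and a bond order of 1.67 for N8-C7. The remaining entry on our list is a bond order of 2.21 for N6-N5.

The two nitrogens of the forming bond also carry charges. Along the path we have N8 with a charge of -0.32 e at the reactant end of the path and N8 with a charge of -0.25 e at the transition state. The other end of the forming bond shows N5 with a charge of -0.11 e at the reactant end of the path and N5 with a charge of -0.06 e at the transition state.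

Back at the forming bond, N8-N5 has made 25% of its change in bond order. The blind forecast that the transition state would be early holds: the transition state is early.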